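`C[S:1]C.C#C[CH2:5][Br:4]`

S1 sits between two methyl groups and carries nothing else in the drawing. C5 is a methylene carbon that bears Br4 on one side and a carbon-carbon triple bond on the other. Drawn as a whole, the step reads `C[S:1]C.C#C[CH2:5][Br:4]>>C#C[CH2:5][S+:1](C)C.[Br-:4]`. The step drawn here, read from left to right, is a bimolecular alkylation of a sulfide by an alkyl halide to a sulfonium salt. S1-C5 forms and C5-Br4 breaks. The right-hand side shows S1 with a formal positive charge and Br4 as a bromide anion.

What should happen, judging from these structures alone? The forecaster pictured S1 attacking C5 from the side opposite Br4. It reasoned that bromide would be a good leaving group and that sulfur would be a good soft nucleophile. The forecaster concluded that the two bond changes should run in concert through a single transition state with no intermediate. The making and the breaking were expected to go together along the path. The forecaster argued that a neutral nucleophile and a solvent-stabilised ion pair should place the transition state in the centre. The alkyne next to C5 should lower the barrier relative to a plain primary alkyl bromide, and the soft sulfur should suit such a soft carbon.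

Two conventions are needed for the path itself. Unless something else is named, an energy here is an electronic energy at B3LYP-D3(BJ)/ma-def2-SVP (with p functions on hydrogen) in a conductor-like polarizable continuum model of acetonitrile, and a barrier is counted from the complex of the two partners; the geometries were optimised in that medium too. By bond order is meant the Wiberg bond order in the IAO basis.

The atoms to watch on the climb are S1, C5 and Br4. 3% into the stretch of the path in which the bonds change, the electronic energy at B3LYP-D3(BJ)/ma-def2-SVP (with p functions on hydrogen) in a conductor-like polarizable continuum model of acetonitrile stands at 2.6 kcal/mol above the complex of the two partners; S1-C5 is 3.04 Å long (bond order 0.05), C5-Br4 is 2.11 Å long (0.85).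

Where does the transition state lie? The transition state lies at 47% of the stretch of the path in which the bonds change. The blind forecast that the transition state would be central holds: judged by how far the bond changes have come at the transition state, 46% on average (under 40% early, over 60% late), the transition state is central; the per cent of the stretch says where it lies on the way, which is another measure.

How many stages does the path have? The blind forecast that the path would run in one stage holds: the path runs in one stage.

Where along the path do S1-C5 and C5-Br4 each reach the middle of their change? S1-C5 is half changed at 59% of the stretch of the path in which the bonds change, and C5-Br4 is half changed at 42% of that stretch. Concerning the sequence, the blind forecast that the two bonds would change together along the path has the numbers leaning against it: they put the breaking of C5-Br4 ahead of the forming of S1-C5, though not by enough on every measure for a firm call.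

How high is the climb? It comes out as a barrier of 18.7 kcal/mol in electronic energy above the complex of the two partners at ωB97M-V/def2-TZVP//B3LYP-D3(BJ)/ma-def2-SVP (with p functions on hydrogen) in a conductor-like polarizable continuum model of acetonitrile. The path's own energies give a barrier of 10.4 kcal/mol in electronic energy above the complex of the two partners at B3LYP-D3(BJ)/ma-def2-SVP (with p functions on hydrogen) in a conductor-like polarizable continuum model of acetonitrile. The blind forecast of 17.0 kcal/mol for the barrier in electronic energy above the complex of the two partners at B3LYP-D3(BJ)/ma-def2-SVP (with p functions on hydrogen) in a conductor-like polarizable continuum model of acetonitrile was 6.6 kcal/mol too high.

Beyond the transition state, the bonds to read again are S1-C5 and C5-Br4. 97% into the stretch of the path in which the bonds change, the electronic energy at B3LYP-D3(BJ)/ma-def2-SVP (with p functions on hydrogen) in a conductor-like polarizable continuum model of acetonitrile stands at 2.7 kcal/mol below the complex of the two partners; S1-C5 is 2.00 Å long (bond order 0.84), C5-Br4 is 3.06 Å long (0.05). At 97% of that stretch the path is not yet at its end: the energy there lies 8.4 kcal/mol above the minimum at the product end of the path. The calculation gives a -11.1 kcal/mol reaction energy in electronic energy between the minima at the two ends of the path at B3LYP-D3(BJ)/ma-def2-SVP (with p functions on hydrogen) in a conductor-like polarizable continuum model of acetonitrile.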